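`C/[CH:8]=[C:6](c1ccccc1)/[CH:7]=[CH:5]\[CH3:1]`

How high is the barrier for carrying H1 along this chain, and how much does that number depend on the level of theory?

Let us start with what has to happen in `C/[CH:8]=[C:6](c1ccccc1)/[CH:7]=[CH:5]\[CH3:1]>>C[CH2:8]/[C:6](c1ccccc1)=[CH:7]\[CH:5]=[CH2:1]`: H1-C8 forms and H1-C1 breaks. The step drawn here, read from left to right, is a [1,5]-sigmatropic hydrogen shift.

Now read the chain from the drawing. C1 is the methyl carbon on C5, and C5 is double-bonded to C7. C7 is joined by a single bond to C6, which carries the phenyl ring. C6 is double-bonded to C8, which carries the other methyl group. Compare that with the right-hand side. C1-C5 rises to a double bond, and so does C7-C6. C5-C7 drops to a single bond, and so does C6-C8. The product ends in a methylene group at C1 and has an ethyl group on C6, with the phenyl ring still in its place.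

The saddle point of this step and the minima on both sides were optimised at B3LYP-D3(BJ)/def2-SVP. Each of the other levels you will meet here is a single point on those geometries. That leaves three questions. What does going to another level do to the barrier? What is the barrier itself at each level? And how does the product stand against the reactant in energy?

One convention comes ahead of any figure: unless the sentence names something else, read every energy as electronic energy at B3LYP-D3(BJ)/def2-SVP in the gas phase and every barrier as measured from the reactant at its lowest located minimum.

Take the shifts one level at a time, beginning with the level that differs from the reference in its basis set alone. With B3LYP-D3(BJ)/def2-SVP as the reference, B3LYP-D3(BJ)/6-31G(d)//B3LYP-D3(BJ)/def2-SVP gives a barrier, counted from the reactant at its lowest located minimum, that is 1.4 kcal/mol higher, in electronic energy in the gas phase. The next level carries a different functional and a different basis set. With B3LYP-D3(BJ)/def2-SVP as the reference, ωB97X-D/6-311+G(d,p)//B3LYP-D3(BJ)/def2-SVP gives a barrier, counted from the reactant at its lowest located minimum, that is 3.1 kcal/mol higher, in electronic energy in the gas phase. The last level keeps that new functional and takes another basis set. With B3LYP-D3(BJ)/def2-SVP as the reference, ωB97X-D/def2-TZVP//B3LYP-D3(BJ)/def2-SVP gives a barrier, counted from the reactant at its lowest located minimum, that is 3.2 kcal/mol higher, in electronic energy in the gas phase.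

Now for the barriers themselves, starting from the level of the geometries. The calculation arrives at a barrier that comes to 35.2 kcal/mol in electronic energy above the reactant at its lowest located minimum at B3LYP-D3(BJ)/def2-SVP in the gas phase. In the order used for the shifts, the first single point yields a barrier that comes to 36.6 kcal/mol in electronic energy above the reactant at its lowest located minimum at B3LYP-D3(BJ)/6-31G(d)//B3LYP-D3(BJ)/def2-SVP in the gas phase. The second one yields a barrier that comes to 38.3 kcal/mol in electronic energy above the reactant at its lowest located minimum at ωB97X-D/6-311+G(d,p)//B3LYP-D3(BJ)/def2-SVP in the gas phase. The third one yields a barrier that comes to 38.4 kcal/mol in electronic energy above the reactant at its lowest located minimum at ωB97X-D/def2-TZVP//B3LYP-D3(BJ)/def2-SVP in the gas phase.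

That leaves the two ends of the step. Reactant and product are isomers, and each has two carbon-carbon double bonds in the chain. How do their energies compare? For the level of the geometries, the computed result is a -0.4 kcal/mol reaction energy in electronic energy between the reactant and the product, each at its lowest located minimum at B3LYP-D3(BJ)/def2-SVP in the gas phase. The first single point brings a -0.1 kcal/mol reaction energy in electronic energy between the reactant and the product, each at its lowest located minimum at B3LYP-D3(BJ)/6-31G(d)//B3LYP-D3(BJ)/def2-SVP in the gas phase. The second brings a 0.3 kcal/mol reaction energy in electronic energy between the reactant and the product, each at its lowest located minimum at ωB97X-D/6-311+G(d,p)//B3LYP-D3(BJ)/def2-SVP in the gas phase. The third brings a 0.0 kcal/mol reaction energy in electronic energy between the reactant and the product, each at its lowest located minimum at ωB97X-D/def2-TZVP//B3LYP-D3(BJ)/def2-SVP in the gas phase.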